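`C[C:2]#[N+:8][N-:6]/[CH:7]=[N:4]/c1cccc(C(F)(F)F)c1`

I start with what hangs on the reacting atoms. C2 carries a methyl group and is triple-bonded to N8. N8 bears the formal plus charge, and its neighbour N6 bears the formal minus charge. N6 is joined to C7, a carbon with one hydrogen, and C7 is double-bonded to N4. N4 carries the aryl ring, whose trifluoromethyl group stands meta to that nitrogen. Here is the step: `C[C:2]#[N+:8][N-:6]/[CH:7]=[N:4]/c1cccc(C(F)(F)F)c1>>C[c:2]1[n:8][n:6][cH:7][n:4]1-c1cccc(C(F)(F)F)c1`. The step drawn here, read from left to right, is a ring closure of an N-imidoyl nitrile imine to a 4H-1,2,4-triazole.

I count the chain: C2, N8, N6, C7, N4. That makes five atoms. C2-N4 forms, so a five-membered ring closes. One bond forms as drawn, and none breaks. The product carries no formal charges.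

That settles the structures. Now the open questions. How high is the barrier? How much energy does the step release? How far do those two numbers differ from one level to another?

I fix my ground before I answer. The saddle point and the minima on both sides were optimised at B3LYP-D3(BJ)/def2-SVP in gas phase. Every other level I take up is a single point on those structures. Unless the sentence names something else, read every energy as electronic energy at B3LYP-D3(BJ)/def2-SVP in the gas phase and every barrier as measured from the reactant at its lowest located minimum.

The calculation assigns the step a barrier that comes to 6.2 kcal/mol above the reactant at its lowest located minimum, in electronic energy at B3LYP-D3(BJ)/def2-SVP in the gas phase. For the whole step I write down a reaction energy of -47.1 kcal/mol between the reactant and the product, each at its lowest located minimum, in electronic energy at B3LYP-D3(BJ)/def2-SVP in the gas phase.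

Now I go one name at a time. The first name is the one already in use, on another basis set. There the step has a barrier that comes to 6.6 kcal/mol above the reactant at its lowest located minimum, in electronic energy at B3LYP/6-31G(d)//B3LYP-D3(BJ)/def2-SVP in the gas phase. Its energy balance is a reaction energy of -46.5 kcal/mol between the reactant and the product, each at its lowest located minimum, in electronic energy at B3LYP/6-31G(d)//B3LYP-D3(BJ)/def2-SVP in the gas phase. With B3LYP-D3(BJ)/def2-SVP as the reference, B3LYP/6-31G(d)//B3LYP-D3(BJ)/def2-SVP moves the barrier, counted from the reactant at its lowest located minimum, by no more than 0.4 kcal/mol, in electronic energy in the gas phase: the two values count as about the same.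

I move to a second name, on two basis sets in turn. The first basis set brings a barrier that comes to 6.6 kcal/mol above the reactant at its lowest located minimum, in electronic energy at M06-2X/6-311+G(d,p)//B3LYP-D3(BJ)/def2-SVP in the gas phase. I note beside it a reaction energy of -51.6 kcal/mol between the reactant and the product, each at its lowest located minimum, in electronic energy at M06-2X/6-311+G(d,p)//B3LYP-D3(BJ)/def2-SVP in the gas phase. With B3LYP-D3(BJ)/def2-SVP as the reference, M06-2X/6-311+G(d,p)//B3LYP-D3(BJ)/def2-SVP moves the barrier, counted from the reactant at its lowest located minimum, by no more than 0.4 kcal/mol, in electronic energy in the gas phase: the two values count as about the same.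

Then the second basis set. Here the step has a barrier that comes to 7.3 kcal/mol above the reactant at its lowest located minimum, in electronic energy at M06-2X/def2-TZVP//B3LYP-D3(BJ)/def2-SVP in the gas phase. Its energy balance is a reaction energy of -50.7 kcal/mol between the reactant and the product, each at its lowest located minimum, in electronic energy at M06-2X/def2-TZVP//B3LYP-D3(BJ)/def2-SVP in the gas phase. With B3LYP-D3(BJ)/def2-SVP as the reference, M06-2X/def2-TZVP//B3LYP-D3(BJ)/def2-SVP gives a barrier, counted from the reactant at its lowest located minimum, that is 1.1 kcal/mol higher, in electronic energy in the gas phase.

Two names remain, each with one basis set. I take the first of them. The calculation yields a barrier that comes to 6.0 kcal/mol above the reactant at its lowest located minimum, in electronic energy at PBE0-D3(BJ)/def2-TZVP//B3LYP-D3(BJ)/def2-SVP in the gas phase. Beside it I note a reaction energy of -51.9 kcal/mol between the reactant and the product, each at its lowest located minimum, in electronic energy at PBE0-D3(BJ)/def2-TZVP//B3LYP-D3(BJ)/def2-SVP in the gas phase. With B3LYP-D3(BJ)/def2-SVP as the reference, PBE0-D3(BJ)/def2-TZVP//B3LYP-D3(BJ)/def2-SVP moves the barrier, counted from the reactant at its lowest located minimum, by no more than 0.2 kcal/mol, in electronic energy in the gas phase: the two values count as about the same.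

One name is left. The step now has a barrier that comes to 6.1 kcal/mol above the reactant at its lowest located minimum, in electronic energy at ωB97X-D/def2-TZVP//B3LYP-D3(BJ)/def2-SVP in the gas phase. I write down a reaction energy of -53.1 kcal/mol between the reactant and the product, each at its lowest located minimum, in electronic energy at ωB97X-D/def2-TZVP//B3LYP-D3(BJ)/def2-SVP in the gas phase. With B3LYP-D3(BJ)/def2-SVP as the reference, ωB97X-D/def2-TZVP//B3LYP-D3(BJ)/def2-SVP moves the barrier, counted from the reactant at its lowest located minimum, by no more than 0.1 kcal/mol, in electronic energy in the gas phase: the two values count as about the same.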